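In `C[C:3](F)=[C:2]=O.CC(C)[CH:4]=[O:8]>>CC(C)[C@@H:4]1[C@:3](C)(F)[C:2](=O)[O:8]1` two new bonds have to be made, C3-C4 and C2-O8, and no bond has to be broken all the way. C3-C2 drops to a single bond, and C4-O8 drops to a single bond.

Take the left-hand partner. It is a ketene: C2 is doubly bonded to its own oxygen and doubly bonded to C3, and C3 carries a methyl group and a fluorine. The right-hand partner is isobutyraldehyde: C4 carries one hydrogen and an isopropyl group, and O8 is its carbonyl oxygen.

Now walk round the product: C4 is bonded to C3, C3 to C2, C2 to O8, and O8 back to C4. The product is therefore a four-membered lactone, with one oxygen and three carbons in the ring. Each partner brings two of those ring atoms, C2 and C3 from the ketene, C4 and O8 from the aldehyde.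

Counting neighbours gives the same bookkeeping. C4 has three neighbours in the aldehyde and four in the product. C3 also goes from three to four, C2 from two to three, and O8 from one to two. C2 ends up as the lactone carbonyl carbon, still doubly bonded to the oxygen it came with. Nothing leaves: every atom of both partners stands in the product, and neither side carries a formal charge. C3 and C4 are both stereocentres in the product as drawn, so the drawing shows one particular stereoisomer.

How high is the barrier to this ring closure?

Energies are electronic, at B3LYP-D3(BJ)/def2-SVP; the barrier is counted from the complex of the two partners; each number in a solvent rests on single points at the gas-phase geometries and is set against the gas phase; 0.5 kcal/mol or less counts as about the same. The calculation finds a barrier of 16.7 kcal/mol in the gas phase for this step. For acetonitrile, the conductor-like model lowers the barrier by 1.7 kcal/mol; SMD lowers it by 1.8 kcal/mol. For toluene, the conductor-like model lowers the barrier by 1.0 kcal/mol; SMD lowers it by 0.8 kcal/mol. Acetonitrile leaves the barrier 0.7 kcal/mol below where toluene leaves it, both in the conductor-like model. By charge is meant the IAO charge. The labelled atoms are C2 and C3 of the ketene and C4 and O8 of the aldehyde, where C3-C4 and C2-O8 form and C3-C2 and C4-O8 each drop to a single bond. At the transition state the labelled atoms bear about as much charge, signs aside, as at the reactant end of the path. In every 100 steps computed alike whose labelled atoms bear about as much charge, signs aside, at the transition state, acetonitrile in the conductor-like model lowers the barrier in 51, raises it in 16 and leaves it about the same in 33: this step belongs to the 51 with the lower barrier; in SMD acetonitrile lowers this step's barrier.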